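`CCCc1ccc(-[n:7]2[n:9][n:6][c:1](C)[n:5]2)cc1`

A: The five-membered ring carries a methyl group on C1 and, on N7, a phenyl ring with a propyl chain at its far position. N5 lies between C1 and N7, while N6 and N9 form the remaining edge of the ring, with N6 bonded to C1 and N9 bonded to N7. Drawn in full, the step is `CCCc1ccc(-[n:7]2[n:9][n:6][c:1](C)[n:5]2)cc1>>CCCc1ccc([N-:7][N+:5]#[C:1]C)cc1.[N:9]#[N:6]`.

B: What does that make it?

A: The step drawn here, read from left to right, is a loss of dinitrogen from a 2,5-disubstituted tetrazole to a nitrile imine.

B: Which bonds go?

A: C1-N6 and N7-N9 break. N9 and N6 leave as dinitrogen, and the other fragment keeps the aryl group on N7 and the methyl group on C1. As drawn, it has a negative formal charge on N7 and a positive one on N5.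

B: What would one expect from the structures alone, before any calculation?

A: The forecaster reasoned that the ring must pay for its lost delocalisation before dinitrogen and the nitrile imine repay it. It thought the aryl group on N7 and the methyl group on C1 should ease that cost somewhat.

B: And the sequence of the two breaking bonds?

A: The forecaster mistakenly judged C1-N6 to be the weaker of the two, though an N-N bond such as N7-N9 is normally weaker than a comparable C-N bond. It expected C1-N6 to lengthen first and N7-N9 to follow. The transition state should be central, with both bonds clearly stretched. The forecaster pictured a single continuous stage through one saddle point.

B: Then let us walk the path. What do the numbers refer to?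

A: Barriers are counted from the minimum at the reactant end of the path; unless something else is named they are given in electronic energy, in the gas phase, at B3LYP-D3(BJ)/def2-SVP. Further, by bond order is meant the Wiberg bond order in the IAO basis, by charge the IAO charge.

B: How do C1-N6 and N7-N9 stand in the middle of the stretch?

A: At 50% of the stretch of the path in which the bonds change the electronic energy at B3LYP-D3(BJ)/def2-SVP in the gas phase is 36.9 kcal/mol above the minimum at the reactant end of the path, with C1-N6 at 1.58 Å (bond order 0.82), N7-N9 at 2.11 Å (0.43).

B: Where does the transition state lie?

A: The transition state lies at 61% of the stretch of the path in which the bonds change. The blind forecast that the transition state would be central does not hold: the two breaking bonds have made 68% of their change in bond order at the transition state, on average: by that measure (under 40% early, over 60% late) it is late; where it lies on the way, in per cent of the stretch, is another measure.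

B: How high is it?

A: The calculation finds a 47.4 kcal/mol barrier in electronic energy above the minimum at the reactant end of the path at ωB97M-V/def2-TZVP//B3LYP-D3(BJ)/def2-SVP in the gas phase. Beside it stands a 39.6 kcal/mol barrier in electronic energy above the minimum at the reactant end of the path at B3LYP-D3(BJ)/def2-SVP in the gas phase. The blind forecast of 40.0 kcal/mol for the barrier in electronic energy above the minimum at the reactant end of the path at B3LYP-D3(BJ)/def2-SVP in the gas phase came out 0.4 kcal/mol too high, which counts as a hit.

B: Do the two bonds change together or one after the other?

A: The blind forecast that C1-N6 would change before N7-N9 along the path does not hold: along the path C1-N6 lags behind N7-N9. In figures, N7-N9 is half changed at 32% of the stretch of the path in which the bonds change, and C1-N6 is half changed at 56% of that stretch.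

B: In how many stages does it run?

A: The blind forecast that the path would run in one stage holds: along the path the bonds change in one stage.

B: What remains of C1-N6 and N7-N9 at the far side of the stretch?

A: At 98% of the stretch of the path in which the bonds change the electronic energy at B3LYP-D3(BJ)/def2-SVP in the gas phase is 28.1 kcal/mol above the minimum at the reactant end of the path, with C1-N6 at 2.39 Å (bond order 0.08), N7-N9 at 2.47 Å (0.08). At 98% of that stretch the path is not yet at its end: the energy there lies 8.4 kcal/mol above the minimum at the product end of the path. The calculation gives a reaction energy of 19.7 kcal/mol in electronic energy between the minima at the two ends of the path at B3LYP-D3(BJ)/def2-SVP in the gas phase.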